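The bonds to be made and broken stand in the labels of this step: `FC(F)(F)[C:7]1=[C:6](C(F)(F)F)[C@@:5]2(c3ccc(Br)cc3)O[C@@H:3]1[CH:4]=[CH:9]2>>FC(F)(F)[C:7]#[C:6]C(F)(F)F.Brc1ccc(-[c:5]2o[cH:3][cH:4][cH:9]2)cc1`. C5-C6 and C3-C7 break. No new bond forms between atoms that were apart, and one molecule comes apart into two.

What does the reactant look like as drawn? C3 and C5 are its bridgeheads. C3 bears a hydrogen and C5 the bromophenyl group. Three bridges join them: the oxygen atom alone, the pair C4 and C9, and the pair C6 and C7. C6 and C7 each bear a trifluoromethyl group.

Which part leaves? The bridge of C6 and C7 leaves with its two trifluoromethyl groups. Once C5-C6 and C3-C7 are broken, C6 and C7 are bonded to each other and to those groups alone, and C7-C6 rises to a triple bond. That fragment is the alkyne `FC(F)(F)C#CC(F)(F)F`.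

Which part stays? The oxygen atom keeps its bonds to C3 and C5, and the five-membered ring of the oxygen, C3, C4, C9 and C5 remains. In that ring C5-C9 rises to a double bond, C4-C3 rises to a double bond, and C9-C4 drops to a single bond. The ring is now the furan of `Brc1ccc(-[c:5]2[cH:9][cH:4][cH:3]o2)cc1`, and the bromophenyl group remains on C5.

How many bonds are involved? Six bonds change in all: two break and four change their order. All six belong to one step with one saddle point, and the remaining question is how high it stands.

No structure was relaxed in a solvent: each number there rests on single points at the gas-phase geometries and is set against the gas phase; energies are electronic, at B3LYP-D3(BJ)/def2-SVP, the barrier counted from the minimum at the reactant end of the path; 0.5 kcal/mol or less counts as about the same. The calculation finds a barrier of 28.3 kcal/mol in the gas phase for the loss of the alkyne from the bicycle.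

In acetonitrile the conductor-like model raises the barrier by 0.1 kcal/mol and SMD raises it by 0.4 kcal/mol: both count as about the same as in the gas phase. In toluene the conductor-like model raises the barrier by 0.1 kcal/mol and SMD raises it by 0.3 kcal/mol: both count as about the same as in the gas phase. Acetonitrile and toluene leave the barrier about where the other does, 0.0 kcal/mol apart, both in the conductor-like model.

Charges are IAO charges. The labelled atoms are the bridgehead carbons C3 and C5 and the doubly bonded pairs C4 and C9 and C6 and C7 as drawn, and the bonds that change at them are C5-C6 and C3-C7, which break, and C5-C9, C4-C3, C7-C6 and C9-C4, which change their order. At the transition state the labelled atoms bear 0.12 e more charge, signs aside, than at the reactant end of the path. In every 100 steps computed alike whose labelled atoms bear over 0.10 e more charge, signs aside, at the transition state, acetonitrile in the conductor-like model lowers the barrier in 62, raises it in 17 and leaves it about the same in 21: this step belongs to the 21 with about the same barrier; in SMD acetonitrile leaves this step's barrier about the same. B3LYP-D3(BJ)/def2-SVP puts this step's gas-phase barrier too low: on the same geometries ωB97M-V/def2-TZVP gives 35.4 kcal/mol.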